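`CC[C:6](CC)([CH2:5]C(=O)C(F)(F)F)[S@@:4](C)=[O:9]>>CC[C:6](CC)=[CH:5]C(=O)C(F)(F)F.C[S:4][OH:9]`

`CC[C:6](CC)([CH2:5]C(C)=O)[S@:4](C)=[O:9]>>CC[C:6](CC)=[CH:5]C(C)=O.C[S:4][OH:9]`

Read from left to right, both reactions drawn here are of one class: each is a sulfoxide syn elimination.

One change separates these two structures: the group on C5 is trifluoroacetyl in the trifluoroacetyl member and acetyl in the acetyl member. Its end carbon, bonded to the carbonyl carbon, carries three fluorines in the trifluoroacetyl member and three hydrogens in the acetyl member. Everything else is shared, so I'll write it once for both. Each reactant is a ketone that also holds a sulfoxide. C6 carries two ethyl groups, C5 and S4, and has no hydrogen on it. S4 carries a methyl group and O9, drawn doubly bonded to it. C5 is a methylene carbon bonded to C6 and to the carbonyl carbon of the varied group, and one of its two hydrogens is H5.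

Three bonds are drawn as changing in the reaction: H5-O9 forms, H5-C5 breaks and C6-S4 breaks. C5-C6 rises to a double bond, and S4-O9 drops to a single bond. Note for later: the varied group is bonded directly to C5, one of the reacting atoms, while its own atoms carry no labels and none of its bonds forms or breaks.

Each reaction gives two products. One is a ketone with the double bond C5-C6, the two ethyl groups on C6, and the varied group and one hydrogen on C5. The other is the same small molecule for both members: S4 bearing its methyl group and O9, with the former H5 now on O9.

Two barriers that lie 1.0 kcal/mol or less apart count as too close to call; each structure is the one optimised in the gas phase, and the solvent model is laid on it by a single point; both members' barriers are counted from the reactant at its lowest located minimum; the barriers are told in electronic energy, all of them at B3LYP-D3(BJ)/def2-SVP. In the gas phase, the trifluoroacetyl member has a barrier of 15.6 kcal/mol and the acetyl member one of 14.1 kcal/mol; between the two lies a gap of 1.5 kcal/mol, the acetyl member being the lower. In a conductor-like polarizable continuum model of acetonitrile the calculation gives 17.5 kcal/mol for the trifluoroacetyl member and 15.7 kcal/mol for the acetyl member: the acetyl member has the lower one, by 1.8 kcal/mol. The barriers move by +1.9 kcal/mol for the trifluoroacetyl member and by +1.6 kcal/mol for the acetyl member between the gas phase and the conductor-like model of acetonitrile; the acetyl member's barrier less the trifluoroacetyl member's makes a gap of -1.5 kcal/mol before the change and of -1.8 kcal/mol after, a move of 0.3 kcal/mol. Over 74 counted pairs, made of 69 reactions of this class, barriers move by 1.8 kcal/mol in the median, gaps by 0.5 kcal/mol, each taken without its sign; in eight of ten pairs the gap moves by 1.5 kcal/mol at most; where the gap is called in the gas phase, in 59 pairs, the order holds in the conductor-like model of acetonitrile in 53, turns in 2 and is too close to call in 4; the count holds this pair too. With a further pair of the class in view, the gap in the conductor-like model of acetonitrile is usually found within 1.5 kcal/mol of the gap in the gas phase; a single barrier is another matter: its median move, 1.8 kcal/mol, is at least twice the gap's, 0.5 kcal/mol; these numbers are on the change of medium alone, not on how true the continuum model is. This pair's gap moves by 0.3 kcal/mol, within the 1.5 kcal/mol that eight of ten keep; the order of the two holds, with the acetyl member the lower in the gas phase as in the conductor-like model of acetonitrile.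

How often such an estimate holds was counted on some computed cases of the class; for further cases it may hold less often.

On the same geometries the more reliable ωB97M-V/def2-TZVP gives gas-phase barriers of 23.8 kcal/mol for the trifluoroacetyl member and 23.3 kcal/mol for the acetyl member. By those values the two barriers are too close to rank. In acetonitrile, by the same solvent shifts as above, they become 25.7 kcal/mol for the trifluoroacetyl member and 24.9 kcal/mol for the acetyl member, so there the two barriers are too close to rank.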